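Same start for both paths: `CO[C:6](=O)[C@:7]1(C)[CH:8]=[CH:4][CH:5]=[C:2]1COC(C)=O`. The ring has five carbons. C7 is the quaternary ring carbon, and it holds the methyl group and the ester carbon C6. Its ring neighbours are C8, which carries one hydrogen, and C2, which bears the acetoxymethyl group. The ester can hop from C7 to either neighbour, and that is the fork.

First branch, the shift away from the group: `CO[C:6](=O)[C@:7]1(C)[CH:8]=[CH:4][CH:5]=[C:2]1COC(C)=O>>CO[C:6](=O)[C@H:8]1[C:7](C)=[C:2](COC(C)=O)[CH:5]=[CH:4]1`. C6-C7 breaks and C6-C8 forms. C7-C2 rises to a double bond, and C4-C5 rises to a double bond. C8-C4 drops to a single bond, and C5-C2 drops to a single bond. The product is `CO[C:6](=O)[C@@H:8]1[CH:4]=[CH:5][C:2](COC(C)=O)=[C:7]1C`: C8 keeps its hydrogen and takes the ester, and a double bond joins C7, with its methyl, to C2, with the group.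

Second branch, the shift onto the substituted carbon: `CO[C:6](=O)[C@@:7]1(C)[CH:8]=[CH:4][CH:5]=[C:2]1COC(C)=O>>CO[C:6](=O)[C@@:2]1(COC(C)=O)[C:7](C)=[CH:8][CH:4]=[CH:5]1`. The reactant is drawn here as the mirror image of the one above, but either enantiomer can take either path. C6-C7 breaks here too, and C6-C2 forms. C7-C8 rises to a double bond, and C5-C4 rises to a double bond. C2-C5 drops to a single bond, and C4-C8 drops to a single bond. The product is `CO[C:6](=O)[C@:2]1(COC(C)=O)[CH:5]=[CH:4][CH:8]=[C:7]1C`: C2 now carries both the ester and the group, and the quaternary centre has moved from C7 to C2.

So the bond that breaks is shared, and the branches differ in the carbon that receives C6: the ring carbon with a hydrogen, or the ring carbon with the substituent.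

Open points to settle. How high is each barrier? Which path has the lower one, and by how much? How do the two saddle points compare? What does the receiving carbon look like in each? And how do the two reaction energies compare?

Heights come now. What follows is electronic energy at ωB97M-V/def2-TZVP on geometries from B3LYP-D3(BJ)/def2-SVP in the gas phase wherever nothing else is named, with each barrier counted from the reactant at its lowest located minimum. Counted that way, from the shift away from the group path to the shift onto the substituted carbon path the barrier in electronic energy above the reactant at its lowest located minimum at ωB97M-V/def2-TZVP//B3LYP-D3(BJ)/def2-SVP in the gas phase goes up by 4.8 kcal/mol, from 29.1 kcal/mol to 33.9 kcal/mol. On these barriers, the shift away from the group path is favoured over the shift onto the substituted carbon path, of the paths computed.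

On to the saddle points themselves. The bond orders are of Wiberg's kind, in the IAO basis and the charges are IAO charges, at B3LYP-D3(BJ)/def2-SVP. As for position along the path, the transition state is central in both paths. Next, the bonds in motion and the atoms they share: the two paths are about the same in the mean share of their change in bond order that the two forming and breaking bonds have made, the charge on C6, the charge on C7 and the synchronicity, all at the transition state.

The atoms that differ are the receiving carbons. One saddle point has C8 with a charge of -0.14 e at the transition state of the shift away from the group path. Its rival has C2 with a charge of -0.02 e at the transition state of the shift onto the substituted carbon path.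

Then the two ends of each reaction, product against reactant: the reaction energy in electronic energy between the separate, relaxed molecules of the two sides at ωB97M-V/def2-TZVP//B3LYP-D3(BJ)/def2-SVP in the gas phase on the shift away from the group path, -0.9 kcal/mol, and that on the shift onto the substituted carbon path, -0.2 kcal/mol, are about the same. A last look at the two barriers: the barrier in electronic energy above the reactant at its lowest located minimum at B3LYP-D3(BJ)/def2-SVP in the gas phase on the shift onto the substituted carbon path, 32.0 kcal/mol, is higher than that on the shift away from the group path, 27.4 kcal/mol.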